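`C[Si](C)(C)[C:4]([N-:2][N+:6]#[C:9]C)=[C:3](C)[CH3:7]`

The bonds to be made and broken are H7-C9 and H7-C7, in the reaction as drawn: `C[Si](C)(C)[C:4]([N-:2][N+:6]#[C:9]C)=[C:3](C)[CH3:7]>>C[Si](C)(C)/[C:4](=[N:2]/[N:6]=[CH:9]/C)[C:3](C)=[CH2:7]`. H7-C7 breaks and H7-C9 forms. The step drawn here, read from left to right, is a [1,6] shift of hydrogen from a methyl group, cis to the dipole on the far carbon of the vinyl group, to the nitrile carbon of an N-vinyl nitrile imine, giving an azine. This shift is one of two rival steps of this nitrile imine, and this calculation does not show it to beat the other, ring closure to a 4H-pyrazole.

What stands around these atoms on the left? C7 is a methyl carbon on C3, and C3 bears a second methyl group. C3 is double-bonded to C4, and C4 carries the trimethylsilyl group and N2. N2 bears the formal negative charge and is joined to N6, which bears the formal positive charge. N6 is triple-bonded to C9, and C9 carries a methyl group.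

What has to change along that chain? On the right, the former H7 sits on C9 and the formal charges are gone. C7-C3 rises to a double bond, C3-C4 drops to a single bond and C4-N2 rises to a double bond. N6-C9 is drawn triple on the left and double on the right.

How long are the two bonds to H7 on the way? The path has H7-C7 at 1.11 Å at the reactant end of the path and H7-C9 at 1.11 Å at the product end of the path. Between those ends, the saddle point has lengths of 1.39 Å for H7-C9 and 1.34 Å for H7-C7 at the transition state.

How far has each bond come there? For this question, the bond orders are of Wiberg's kind, in the IAO basis and the charges are IAO charges, at B3LYP-D3(BJ)/def2-SVP. The optimised saddle point carries an H7-C9 bond order of 0.42 at the transition state and an H7-C7 bond order of 0.50. H7-C9 stands at 45% of its change in bond order, and H7-C7 stands at 47% of its change in bond order. H7-C7 and H7-C9 are about equally far along at the transition state.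

And the chain of heavy atoms at that point? Its carbon end shows a C7-C3 bond order of 1.28 at the transition state and a C3-C4 bond order of 1.46. Towards the nitrile carbon stand a C4-N2 bond order of 1.30, an N6-N2 bond order of 1.39 and an N6-C9 bond order of 1.95.

What charge does H7 carry between the two carbons? The calculation has H7 with a charge of 0.13 e at the reactant end of the path and H7 with a charge of 0.12 e at the transition state. At the carbon it leaves, the structures have C7 with a charge of -0.39 e at the reactant end of the path and C7 with a charge of -0.36 e at the transition state. At the carbon it reaches, they have C9 with a charge of -0.05 e at the reactant end of the path and C9 with a charge of 0.01 e at the transition state.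

Where between reactant and product does the saddle point lie? The two forming and breaking bonds have made 46% of their change in bond order on average, and the saddle point is central. Does the path pause anywhere on its way? The path runs in one stage.

How high is the climb to this saddle point? What follows is electronic energy at B3LYP-D3(BJ)/def2-TZVP on geometries from B3LYP-D3(BJ)/def2-SVP in the gas phase, with each barrier counted from the reactant at its lowest located minimum, wherever nothing else is named. The calculation gives a barrier that comes to 21.8 kcal/mol above the reactant at its lowest located minimum, in electronic energy at B3LYP-D3(BJ)/def2-TZVP//B3LYP-D3(BJ)/def2-SVP in the gas phase.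

Does a polar continuum touch that barrier? The barrier, counted from the reactant at its lowest located minimum, moves by 0.0 kcal/mol on the way from the gas phase into the SMD (solvation model based on density) continuum model of acetonitrile, at B3LYP-D3(BJ)/def2-SVP, in electronic energy: the two values count as about the same.

Where does the step end? It ends in `C=C(C)/C(=N\N=C\C)[Si](C)(C)C`, with a reaction energy that comes to -24.1 kcal/mol between the reactant and the product, each at its lowest located minimum, in electronic energy at B3LYP-D3(BJ)/def2-TZVP//B3LYP-D3(BJ)/def2-SVP in the gas phase.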